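`C[CH:4]=[N+:5]=[N-:1].CC(=O)OC[C:2]1=[CH:6]CCC1`

Five atoms make up the ring in which the bonds change: C4, N5 and N1 of the diazo compound, and C6 and C2 of the alkene. The reaction as drawn is `C[CH:4]=[N+:5]=[N-:1].CC(=O)OC[C:2]1=[CH:6]CCC1>>CC(=O)OC[C@:2]12CCC[C@H:6]1[C@@H:4](C)[N:5]=[N:1]2`. The step drawn here, read from left to right, is a 1,3-dipolar cycloaddition of a diazo compound to an alkene.

Take the two molecules in turn. In `C[CH:4]=[N+:5]=[N-:1]`, C4 carries a methyl group and one hydrogen and stands at one end of a chain of three heavy atoms, with N5 in the centre bearing the formal positive charge and N1 at the other end bearing the formal negative charge. In `CC(=O)OC[C:2]1=[CH:6]CCC1`, a five-membered carbon ring holds the double bond between C2 and C6. C2 carries a methylene group that links it to the acetate ester group, and C6 carries one hydrogen.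

Two bonds form: C4-C6 and N1-C2. C4-N5 drops to a single bond, and C6-C2 drops to a single bond. In `CC(=O)OC[C@:2]12CCC[C@H:6]1[C@@H:4](C)[N:5]=[N:1]2`, the five ring atoms named above form a new ring that shares C2 and C6 with the carbon ring, and a double bond joins N5 and N1. C4 is bonded there to its methyl group, one hydrogen, N5 and C6, and C2 to its methylene group, a ring carbon, C6 and N1. The drawing leaves the energies and the position of the transition state open.

For the path itself, what follows is electronic energy at B3LYP-D3(BJ)/def2-SVP in the gas phase, with each barrier counted from the complex of the two partners, wherever nothing else is named. Also, by bond order is meant the Wiberg bond order in the IAO basis. Along the path the bonds change in one stage.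

The pairs of atoms to look at are C4 with C6 and N1 with C2. 3% into the stretch of the path in which the bonds change, the electronic energy at B3LYP-D3(BJ)/def2-SVP in the gas phase stands at 6.8 kcal/mol above the complex of the two partners; C4-C6 is 2.67 Å long (bond order 0.07), N1-C2 is 2.62 Å long (0.05).

Where does the transition state lie? The transition state lies at 34% of the stretch of the path in which the bonds change.

How far have the bond changes come at that saddle point? Judged by how far the bond changes have come at the transition state, 30% on average (under 40% early, over 60% late), the transition state is early; the per cent of the stretch says where it lies on the way, which is another measure.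

How high is the barrier? The calculation arrives at a 13.6 kcal/mol barrier at B3LYP-D3(BJ)/def2-SVP in the gas phase, in electronic energy, above the complex of the two partners. Beside it stands a 16.4 kcal/mol barrier at ωB97M-V/def2-TZVP//B3LYP-D3(BJ)/def2-SVP in the gas phase, in electronic energy, above the complex of the two partners.

Now look at C4 and C6 again, and at N1 and C2, at the transition state. 34% into the stretch of the path in which the bonds change, the electronic energy at B3LYP-D3(BJ)/def2-SVP in the gas phase stands at 13.6 kcal/mol above the complex of the two partners; C4-C6 is 2.28 Å long (bond order 0.33), N1-C2 is 2.33 Å long (0.25).

The point at 34% of that stretch is not the path's end: its energy stands 46.3 kcal/mol above the minimum at the product end of the path. The step carries a -32.7 kcal/mol reaction energy at B3LYP-D3(BJ)/def2-SVP in the gas phase, in electronic energy, between the minima at the two ends of the path. This step's reaction energy is better taken from ωB97M-V/def2-TZVP, which on the same geometries gives -39.8 kcal/mol.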